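How high is the barrier of the step `C/[CH:4]=[C:9](/O)C[CH:7](C)/[N:1]=[N:5]\[H]>>C[CH2:4][C:9]1(O)C[CH:7]1C.[N:5]#[N:1]`, and how far does that number differ from one level of theory to another?

Two bonds have to form, C4-H5 and C7-C9, and two have to break, N5-H5 and C7-N1. C9-C4 drops to a single bond, and N1-N5, drawn double in the reactant, is drawn triple in the product. The structures show what this means. In the reactant `[H]/[N:5]=[N:1]\[CH:7](C)C/[C:9](O)=[CH:4]\C`, C7 carries a methyl group and the two-nitrogen unit, with H5 on its end atom N5. A methylene carbon links C7 to C9. C9 carries the hydroxyl group and is double-bonded to C4, which carries another methyl group. C7-C9 closes a ring of three carbon atoms: C7, C9 and the methylene carbon between them. C4, now bearing the former H5, becomes part of an ethyl group on C9 of the product `C[CH2:4][C:9]1(O)C[CH:7]1C`, and the two nitrogen atoms depart as `[N:5]#[N:1]`. At the saddle point the reacting atoms form a ring of six atoms: H5, N5, N1, C7, C9 and C4.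

This saddle point and the minima on both sides were optimised at B3LYP-D3(BJ)/def2-SVP in the gas phase; every other level is a single point on those geometries. Two questions are open. How high is the climb to the saddle point, and what is the energy of the whole step? And what does each of the other levels give for these two quantities?

Barriers are counted from the minimum at the reactant end of the path; unless something else is named they are given in electronic energy, in the gas phase, at B3LYP-D3(BJ)/def2-SVP. The geometry's own level gives the step a barrier of 34.3 kcal/mol in electronic energy above the minimum at the reactant end of the path at B3LYP-D3(BJ)/def2-SVP in the gas phase. For the whole step the calculation finds a -39.9 kcal/mol reaction energy in electronic energy between the minima at the two ends of the path at B3LYP-D3(BJ)/def2-SVP in the gas phase.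

Now the single points, one level at a time. The first of them gives a barrier of 35.7 kcal/mol in electronic energy above the minimum at the reactant end of the path at B3LYP/def2-SVP//B3LYP-D3(BJ)/def2-SVP in the gas phase. Beside that barrier stands a -40.8 kcal/mol reaction energy in electronic energy between the minima at the two ends of the path at B3LYP/def2-SVP//B3LYP-D3(BJ)/def2-SVP in the gas phase. How large is the shift? Set against B3LYP-D3(BJ)/def2-SVP, B3LYP/def2-SVP//B3LYP-D3(BJ)/def2-SVP raises the barrier, counted from the minimum at the reactant end of the path, by 1.3 kcal/mol, both in electronic energy in the gas phase.

The two remaining levels share a basis set and differ in functional. The next single point brings a barrier of 43.2 kcal/mol in electronic energy above the minimum at the reactant end of the path at M06-2X/def2-TZVP//B3LYP-D3(BJ)/def2-SVP in the gas phase. For the whole step it has a -47.3 kcal/mol reaction energy in electronic energy between the minima at the two ends of the path at M06-2X/def2-TZVP//B3LYP-D3(BJ)/def2-SVP in the gas phase. Against the geometry's own level, the shift is this: set against B3LYP-D3(BJ)/def2-SVP, M06-2X/def2-TZVP//B3LYP-D3(BJ)/def2-SVP raises the barrier, counted from the minimum at the reactant end of the path, by 8.8 kcal/mol, both in electronic energy in the gas phase.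

The last single point gives a barrier of 44.0 kcal/mol in electronic energy above the minimum at the reactant end of the path at ωB97M-V/def2-TZVP//B3LYP-D3(BJ)/def2-SVP in the gas phase. With it comes a -46.0 kcal/mol reaction energy in electronic energy between the minima at the two ends of the path at ωB97M-V/def2-TZVP//B3LYP-D3(BJ)/def2-SVP in the gas phase. What is its shift? Set against B3LYP-D3(BJ)/def2-SVP, ωB97M-V/def2-TZVP//B3LYP-D3(BJ)/def2-SVP raises the barrier, counted from the minimum at the reactant end of the path, by 9.6 kcal/mol, both in electronic energy in the gas phase.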